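Which bonds change in the step `C[CH:5]=[CH2:1].O=[C:7](O)[CH:9](O)[OH:4]>>O[CH:9]=[O:4].C[CH:5]([C:7](=O)O)[CH3:1]`, how high is its barrier, and what margin belongs to a further step of its class?

The bonds change in a ring of six atoms at the saddle point: C1, H4, O4, C9, C7 and C5. In this step, as in every member of its class, a carbon-carbon bond forms, a carbon-hydrogen bond forms, a carbon-carbon bond breaks, a hydrogen-oxygen bond breaks, a carbon-oxygen single bond becomes a double bond and a carbon-carbon double bond becomes a single bond; the members are steps that start from two molecules, all from a public data set and recomputed here. Of a structure only the changing bonds, and which of them have an atom in common, decide on membership; 10 non-hydrogen atoms is the largest member's size.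

One molecule, `[CH2:1]=[CH:5]C`, is propene. C1 is its methylene end, with two hydrogens, and C5 is the inner alkene carbon, with one hydrogen and the methyl group. The other molecule, `O=[C:7](O)[CH:9](O)[OH:4]`, is dihydroxyacetic acid. Its C9 bears one hydrogen and two hydroxyl groups, and O4 is the oxygen of one of these, with H4 on it. C9 is also bonded to C7, the carbon of the carboxylic acid group, which bears a doubly bonded oxygen and a hydroxyl group. Both molecules are uncharged as drawn.

H4-O4 breaks and C1-H4 forms. C7-C9 breaks and C5-C7 forms. C9-O4 rises to a double bond, and C5-C1 drops to a single bond. Two molecules result. One is formic acid, `[O:4]=[CH:9]O`, in which C9 bears the new double bond to O4. The other is isobutyric acid, `C[CH:5]([CH3:1])[C:7](=O)O`, in which C1 is a new methyl group and C5 bears the new bond to the carboxylic acid group.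

In this class two molecules meet at the saddle point; level, geometries and harmonic frequencies: B3LYP-D3(BJ)/def2-SVP; ideal gases, 298.15 K, 1 atm each; barriers count from the separated molecules. The Gibbs free energy of activation is the electronic barrier plus the changes in zero-point energy and thermal enthalpy, plus the entropy term, which is minus the temperature times the change in entropy. This step's barrier is 49.5 kcal/mol in electronic energy and 60.2 kcal/mol in free energy: a correction of +10.7 kcal/mol. By itself the entropy term is +13.7 kcal/mol: two molecules that moved freely are one unit at the saddle point, and that motion is now vibration. +9.3 kcal/mol is the median correction over 67 of the class's steps, and +7.6 kcal/mol to +10.8 kcal/mol holds four in five of them; the step told here lies inside that range. With only the electronic barrier of a further step in hand: add 9.3 kcal/mol, keep 1.7 kcal/mol as margin; at least four of five counted steps lay inside. The rule's answer for this step is 58.8 kcal/mol, the calculated barrier 60.2 kcal/mol; they part by 1.4 kcal/mol: inside the margin. On the same geometries the more reliable ωB97M-V/def2-TZVP gives this step an electronic barrier of 60.6 kcal/mol.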